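The account begins at the reactant end of the path, before any bond has started to change. The step as drawn is `CCC[C@H]1C[C@:6]2(C)[N:8]=[N:1][C@H:5]1[N:3]=[N:9]2>>CCC[C@H]1C[C:6](C)=[N:8][N:1]=[CH:5]1.[N:3]#[N:9]`. The step drawn here, read from left to right, is a retro-Diels-Alder loss of dinitrogen from the bicyclic adduct of an azine and an alkene.

The reactant, `CCC[C@H]1C[C@:6]2(C)[N:8]=[N:1][C@H:5]1[N:3]=[N:9]2`, is a bicycle of eight ring atoms. Its two bridgehead carbons are C6 and C5, and three bridges of two atoms each join them: N8 and N1 with a double bond between them, N9 and N3 with a double bond between them, and a carbon bridge made of a methylene group and a methine carbon. Any two of these bridges make up a six-membered ring. On the nitrogen side, N8 and N9 are bonded to C6, while N1 and N3 are bonded to C5, so each bridgehead carries one nitrogen of each nitrogen bridge.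

The two bridgeheads bear different groups. C6 carries a methyl group, and its neighbour in the carbon bridge is the methylene group. C5 carries a hydrogen, and its neighbour in the carbon bridge is the methine carbon, which bears a propyl group. The four nitrogen atoms bear no substituent. C6, C5 and the methine carbon are all drawn as stereocentres.

Two bonds break in this step: C6-N9 and N3-C5. These are the two links that tie the N9 and N3 pair to the bridgeheads, so that pair departs as the small molecule `[N:3]#[N:9]`. N9-N3 rises to a triple bond. What remains is `CCC[C@H]1C[C:6](C)=[N:8][N:1]=[CH:5]1`, a six-membered ring of C6, N8, N1, C5, the methine carbon and the methylene group. In this ring C6-N8 rises to a double bond, C5-N1 rises to a double bond, and N1-N8 drops to a single bond. The drawing joins no pair of atoms that was unbonded in the reactant. C6 keeps its methyl group and C5 its hydrogen, and the methine carbon keeps its propyl group and is the one stereocentre drawn in the product.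

At B3LYP-D3(BJ)/def2-SVP in the gas phase: electronic energies, counted from the minimum at the reactant end of the path; a bond's progress is the share made of its change in Wiberg bond order between the path's two ends. 10.0 kcal/mol up to the saddle point, -34.6 kcal/mol from end to end of the path. The saddle point has C6-N9 at 1.84 Å (bond order 0.53) and N3-C5 at 1.79 Å (bond order 0.58). On the mean the two breaking bonds have come 43% of their way at the saddle point; the 376 steps of its class computed alike show a median of 39%, eight of ten between 36% and 42%: this step lies at the upper edge of that span, within a point of its end. These steps split at their median reaction energy, -35.3 kcal/mol: the more downhill half has its saddle points at a median of 38%, the other half at 39%: within a point of each other: in this class the two halves do not part; this step is of the less downhill half. Beside two other classes computed alike, from the most downhill on, each with its median reaction energy and the median of how far the bonds have come at its saddle points: this step's class, 376 steps: -35.3 kcal/mol, 39%; a propargyl Claisen-type [3,3]-sigmatropic rearrangement to an allene, 206 steps: -23.6 kcal/mol, 39%; a Chugaev elimination, 110 steps: +5.0 kcal/mol, 46%. On a next step of this step's class allow for 3 points to either side of the class's median: eight of ten or more of its steps lie within that.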